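In `CC(=O)[CH:4]=[N+:3]=[N-:6].FC(F)(F)[C:9]#[CH:7]>>CC(=O)[C@@H:4]1[N:3]=[N:6][C:9](C(F)(F)F)=[CH:7]1`, the bonds that have to be made are C4-C7 and N6-C9, while C4-N3 drops to a single bond and C7-C9 drops to a double bond. The step drawn here, read from left to right, is a 1,3-dipolar cycloaddition of a diazo compound to an alkyne. The diazo compound has two parts, an acetyl group and the diazo unit. C4 is the diazo carbon: it carries one hydrogen and the acetyl group, and it is joined to N3 by a double bond. N3 bears the formal positive charge. N6, the terminal nitrogen, bears the formal negative charge, and a double bond is drawn between N3 and N6. The alkyne is a terminal one. C7 is its end carbon and carries one hydrogen, C9 is its inner carbon and carries the trifluoromethyl group, and the two are joined by a triple bond. The labels pair the ends in one particular way: the diazo carbon C4 meets the hydrogen-bearing alkyne carbon C7, and the terminal nitrogen N6 meets C9, the carbon with the trifluoromethyl group. At the saddle point the reacting atoms form a ring of five atoms, and in that transition state the acetyl carbonyl group is turned s-trans to the reacting C4-N3 double bond. The product holds a new five-membered ring made of C4, N3, N6, C9 and C7. C4 is now a stereocentre with four single bonds, to its hydrogen, the acetyl group, N3 and C7. Both nitrogens are neutral, with a double bond drawn between them, and C9 bears the trifluoromethyl group and a double bond to C7. Both barriers are electronic energies in the gas phase, counted from the separated molecules, on geometries from B3LYP-D3(BJ)/def2-SVP. -6.2 kcal/mol: by so much this step's barrier moves from B3LYP/def2-SVP, 17.2 kcal/mol, to B3LYP-D3(BJ)/def2-SVP, 11.0 kcal/mol. Of its class 226 steps are computed alike: for them that move has a median of -7.9 kcal/mol, and eight of ten lie between -9.7 kcal/mol and -6.2 kcal/mol: this step lies at the upper edge of that span. In eight of ten or more of these steps the class's median, added to the barrier at B3LYP/def2-SVP, gave the barrier at B3LYP-D3(BJ)/def2-SVP to within 1.8 kcal/mol: on a next step of the class computed alike allow for that much. For this step the sum is 9.3 kcal/mol and the barrier at B3LYP-D3(BJ)/def2-SVP 11.0 kcal/mol: 1.7 kcal/mol apart, within the allowance.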